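The one new bond to be made in `CO[C+]([CH:9]=[CH2:3])/[CH:4]=[CH:2]/Cl>>COC1=[CH:4][C@@H:2](Cl)[CH2:3][CH+:9]1` is C3-C2, and no bond is drawn as breaking, while C3-C9 drops to a single bond and C4-C2 drops to a single bond. The step drawn here, read from left to right, is a 4 pi electrocyclic ring closure of a pentadienyl cation. The reactant is an open chain of five carbons. Its formal positive charge stands on the central carbon, which also carries the methoxy group; C3 is the methylene end of one arm, and C2, bearing the chlorine, is the end of the other. The product as drawn holds a five-membered ring. Its formal charge stands on C9, and the carbon with the methoxy group is doubly bonded to C4.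

One saddle point lies between these two minima, yet its height can be quoted in several ways. How high is it, and in which kind of energy? How far does the figure move from one kind of energy to the next, and how far when the geometries stay fixed and the level changes?

The level is ωB97M-V/def2-TZVP//B3LYP-D3(BJ)/def2-SVP in the gas phase and the energies are given in electronic energy, unless something else is named; a barrier is counted from the reactant at its lowest located minimum. On that footing the ring closure carries a 21.4 kcal/mol barrier in electronic energy above the reactant at its lowest located minimum at ωB97M-V/def2-TZVP//B3LYP-D3(BJ)/def2-SVP in the gas phase. With zero-point energy included, the same saddle point stands at a 20.7 kcal/mol barrier in electronic energy with zero-point energy above the reactant at its lowest located minimum at ωB97M-V/def2-TZVP//B3LYP-D3(BJ)/def2-SVP in the gas phase. The next kind of energy, enthalpy, gives a 19.9 kcal/mol barrier in enthalpy above the reactant at its lowest located minimum at ωB97M-V/def2-TZVP//B3LYP-D3(BJ)/def2-SVP in the gas phase. At the level of the geometry, going from electronic energy to enthalpy at B3LYP-D3(BJ)/def2-SVP in the gas phase lowers the barrier, counted from the reactant at its lowest located minimum, by 1.5 kcal/mol. Free energy then comes in, with a 22.2 kcal/mol barrier in free energy (harmonic, 1 atm) above the reactant at its lowest located minimum at ωB97M-V/def2-TZVP//B3LYP-D3(BJ)/def2-SVP in the gas phase.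

The treatment of low modes after Grimme places the entropy of each vibration between that of a harmonic oscillator and that of a free rotor, closer to the rotor the softer the vibration, and keeps zero-point energy and enthalpy harmonic. With that treatment the saddle point has a 21.8 kcal/mol barrier in free energy (low modes after Grimme, 1 atm) above the reactant at its lowest located minimum at ωB97M-V/def2-TZVP//B3LYP-D3(BJ)/def2-SVP in the gas phase. Under the other standard state, the harmonic treatment gives a 22.2 kcal/mol barrier in free energy (harmonic, 1 M) above the reactant at its lowest located minimum at ωB97M-V/def2-TZVP//B3LYP-D3(BJ)/def2-SVP in the gas phase. The treatment after Grimme, under that same standard state, gives a 21.8 kcal/mol barrier in free energy (low modes after Grimme, 1 M) above the reactant at its lowest located minimum at ωB97M-V/def2-TZVP//B3LYP-D3(BJ)/def2-SVP in the gas phase.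

The geometries now stay fixed, and only the electronic method changes. Keeping the structures of the saddle point and of the minima on both sides as B3LYP-D3(BJ)/def2-SVP gave them, the barrier in electronic energy above the reactant at its lowest located minimum in the gas phase is 24.0 kcal/mol at B3LYP-D3(BJ)/def2-SVP, 22.7 kcal/mol at B3LYP-D3(BJ)/6-31G(d), 20.7 kcal/mol at PBE0-D3(BJ)/def2-SVP, 21.8 kcal/mol at ωB97X-D/6-311+G(d,p) and 21.4 kcal/mol at ωB97M-V/def2-TZVP. Taking the pairs in turn, set against B3LYP-D3(BJ)/def2-SVP, B3LYP-D3(BJ)/6-31G(d)//B3LYP-D3(BJ)/def2-SVP lowers the barrier, counted from the reactant at its lowest located minimum, by 1.3 kcal/mol, both in electronic energy in the gas phase. In the second pair, set against B3LYP-D3(BJ)/def2-SVP, PBE0-D3(BJ)/def2-SVP//B3LYP-D3(BJ)/def2-SVP lowers the barrier, counted from the reactant at its lowest located minimum, by 3.3 kcal/mol, both in electronic energy in the gas phase. In the third, set against B3LYP-D3(BJ)/def2-SVP, ωB97X-D/6-311+G(d,p)//B3LYP-D3(BJ)/def2-SVP lowers the barrier, counted from the reactant at its lowest located minimum, by 2.2 kcal/mol, both in electronic energy in the gas phase.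

Where does the ring closure lead? The step has an 8.2 kcal/mol reaction energy in electronic energy between the minima at the two ends of the path at B3LYP-D3(BJ)/def2-SVP in the gas phase. It shows a 5.4 kcal/mol reaction energy in electronic energy between the minima at the two ends of the path at ωB97M-V/def2-TZVP//B3LYP-D3(BJ)/def2-SVP in the gas phase.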